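The bonds to be broken and made can be read by their atom labels from `O=[C:7]1[CH2:9][C@H:2](OC(F)(F)F)[CH2:8]1>>O=[C:7]=[CH2:9].FC(F)(F)O[CH:2]=[CH2:8]`. The step drawn here, read from left to right, is a [2+2] cycloreversion of a cyclobutanone to a ketene and an alkene. Two bonds break, C9-C2 and C8-C7, and these two share no atom. The reactant `O=[C:7]1[CH2:9][CH:2](OC(F)(F)F)[CH2:8]1` is a four-membered carbon ring, running from C7 through C9, C2 and C8 and closing back on C7. C7 is the carbonyl carbon of the ketone. C9 and C8 are methylene carbons. C2 carries one hydrogen and the oxygen of a trifluoromethoxy group. The product side holds two separate molecules, each with two of the four ring carbons. The ketene `[CH2:9]=[C:7]=O` contains C7 and C9, and C9-C7 rises to a double bond. C7 is now bonded by double bonds to oxygen and to C9, and C9 is a methylene end bearing two hydrogens. The alkene `[CH2:8]=[CH:2]OC(F)(F)F` contains C2 and C8, and C2-C8 rises to a double bond. Its oxygen substituent is bonded to C2, and C8 is its methylene end. Neither product contains a bond between two atoms that are unbonded in the reactant. Both levels are run on one set of geometries, from B3LYP-D3(BJ)/def2-SVP; a reaction energy is the difference between the separate, relaxed molecules of the two sides; electronic energies in the gas phase are used throughout. This step's reaction energy is 27.6 kcal/mol at B3LYP-D3(BJ)/def2-SVP and 20.9 kcal/mol at B3LYP-D3(BJ)/def2-TZVP: a shift of -6.7 kcal/mol. Among the 53 steps counted for this class, the shift has its median at -6.6 kcal/mol; -7.3 kcal/mol to -6.1 kcal/mol holds eight of ten; among those counted, this step lies inside that span. With a further step of this class in hand, its reaction energy at B3LYP-D3(BJ)/def2-SVP less 6.6 kcal/mol stands for the one at B3LYP-D3(BJ)/def2-TZVP; the margin is 0.7 kcal/mol, as far as that span reaches from the median; what the margin covers is the shift's spread among the counted steps, not the error of either level. On this step: 27.6 kcal/mol less 6.6 kcal/mol gives 21.0 kcal/mol; the value computed at B3LYP-D3(BJ)/def2-TZVP is 20.9 kcal/mol, a gap of 0.1 kcal/mol, inside the margin.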